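In `C[C:9]#[N+:7][C-:1](Br)[C:8](C)=[O:2]>>C[c:9]1[n:7][c:1](Br)[c:8](C)[o:2]1`, a methyl group sits on C9, which is triple-bonded to the positively charged N7. N7 is joined to C1, which carries the formal negative charge and a bromine atom. C1 is joined to C8, the carbonyl carbon of an acetyl group, which bears a methyl group and the oxygen O2. The step drawn here, read from left to right, is a ring closure of a C-acyl nitrile ylide to an oxazole. C9 and O2 stand at the two ends of the chain that runs through N7, C1 and C8. The new bond is C9-O2. In the same step, C9-N7 drops from a triple to a double bond, C8-O2 drops to a single bond, and C1-C8 rises to a double bond. The product is a neutral five-membered ring, in which C9 bears its methyl group and O2, C1 its bromine atom, and C8 its methyl group and O2. Both barriers start from the reactant at its lowest located minimum; B3LYP-D3(BJ)/def2-SVP is the level of geometries, harmonic frequencies and energies alike; the gas is ideal, 1 atm, 298.15 K; in this class one molecule passes through the saddle point. A Gibbs free energy of activation adds to the electronic barrier the changes in zero-point energy, thermal enthalpy and, times minus the temperature, entropy. In free energy the barrier of this step reads 3.5 kcal/mol, in electronic energy 2.9 kcal/mol: they differ by the correction, +0.6 kcal/mol. Taken alone the entropy term amounts to +1.4 kcal/mol; with one molecule, translation is kept and rotation nearly so, and what changes is vibration. Counted over 54 of the class's steps, the correction has a median of +0.9 kcal/mol; the middle four fifths reach from 0.0 kcal/mol to +1.6 kcal/mol; the step told here lies inside that range. An estimate for a further step of the class: its electronic barrier and 0.9 kcal/mol on top, give or take 0.9 kcal/mol; at least four counted steps in five bear that out. On this step the rule predicts 3.8 kcal/mol, the calculation finds 3.5 kcal/mol, 0.3 kcal/mol away, inside the margin.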